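The diene `C[C:1]1=[CH:7][CH:4]=[CH:5]C1` is a ring of five carbons. A methyl group sits on C1, C1 is double-bonded to C7, C4 is double-bonded to C5, and a ring methylene joins C5 back to C1. The two ends of the diene are therefore different: C1 carries the methyl group and C5 carries a hydrogen. In the dienophile `[CH2:6]=[C:3](Br)C=O`, C3 bears both the bromine and the aldehyde group, while C6 is a methylene end.

Which bonds can form? Each end of the diene can meet either end of the dienophile. On the ortho paths C1-C3 and C5-C6 form, and the endo ortho case is written in full as `C[C:1]1=[CH:7][CH:4]=[CH:5]C1.O=C[C:3](Br)=[CH2:6]>>C[C@@:1]12C[C@@H:5]([CH:4]=[CH:7]1)[CH2:6][C@@:3]2(Br)C=O`. On the meta paths C1-C6 and C5-C3 form. In all four cases C7-C4 rises to a double bond. C1-C7 drops to a single bond, C4-C5 drops to a single bond, and C3-C6 drops to a single bond. The reacting atoms form a ring of six atoms at the transition state. Each way of joining the ends comes as an endo and an exo form, which gives four paths: endo ortho, endo meta, exo meta and exo ortho.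

What would one expect from the structures alone? The forecaster reasoned that the aldehyde group and the bromine on C3 would leave C6 as the electron-poor end of the dienophile. It reasoned that the methyl group on C1 would push electron density toward C5. The forecaster reasoned that pairing C5 with C6 would place the ortho paths below the meta paths. The forecaster argued that an endo aldehyde group would bring its oxygen close to the methyl group. It judged that the compact bromine should go endo at less cost, and that each exo path would lie below its endo partner.

Now the barriers. Barriers are counted from the separated molecules; unless something else is named they are given in electronic energy, in the gas phase, at ωB97M-V/def2-TZVP//B3LYP-D3(BJ)/def2-SVP. The blind forecast that the barriers would rise in the order the exo ortho path, the exo meta path, the endo ortho path and the endo meta path does not hold: in rising order of the barrier in electronic energy above the separated molecules at ωB97M-V/def2-TZVP//B3LYP-D3(BJ)/def2-SVP in the gas phase: the endo ortho path, 8.7 kcal/mol, and the exo ortho path, 9.0 kcal/mol, about the same; the exo meta path, 10.5 kcal/mol, and the endo meta path, 10.9 kcal/mol, about the same.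

How far have the new bonds come at each saddle point? Bond orders are Wiberg bond orders in the IAO basis, at B3LYP-D3(BJ)/def2-SVP. For the ortho pair, the optimised structures show lengths of 2.92 Å for C1-C3 and 2.00 Å for C5-C6 at the transition state of the endo ortho path and lengths of 2.87 Å for C1-C3 and 1.99 Å for C5-C6 at the transition state of the exo ortho path. The two forming bonds have made 30% of their change in bond order on average at the transition state of the endo ortho path, and the two forming bonds have made 31% of their change in bond order on average at the transition state of the exo ortho path. For the meta pair, the optimised structures show lengths of 2.02 Å for C1-C6 and 2.59 Å for C5-C3 at the transition state of the endo meta path and lengths of 2.00 Å for C1-C6 and 2.61 Å for C5-C3 at the transition state of the exo meta path. The two forming bonds have made 35% of their change in bond order on average at the transition state of the endo meta path, and the two forming bonds have made 35% of their change in bond order on average at the transition state of the exo meta path.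

How do the barriers of the ortho pair stand to each other? The barrier in electronic energy above the separated molecules at ωB97M-V/def2-TZVP//B3LYP-D3(BJ)/def2-SVP in the gas phase of the exo ortho path and that of the endo ortho path lie 0.3 kcal/mol apart, which counts as about the same. In the calculation, the endo ortho path and the exo ortho path lie too close to name a winner. The meta paths have their own gaps to the endo ortho path. The barrier in electronic energy above the separated molecules at ωB97M-V/def2-TZVP//B3LYP-D3(BJ)/def2-SVP in the gas phase of the exo meta path lies 1.8 kcal/mol above that of the endo ortho path. The barrier in electronic energy above the separated molecules at ωB97M-V/def2-TZVP//B3LYP-D3(BJ)/def2-SVP in the gas phase of the endo meta path lies 2.2 kcal/mol above that of the endo ortho path. The four paths span a range of 2.2 kcal/mol between the lowest and the highest value of the barrier in electronic energy above the separated molecules at ωB97M-V/def2-TZVP//B3LYP-D3(BJ)/def2-SVP in the gas phase in the series.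

How evenly do the two new bonds form within one transition state? In rising order of the synchronicity at the transition state: the endo ortho path, 0.38, and the exo ortho path, 0.41, about the same; the exo meta path, 0.57, and the endo meta path, 0.59, about the same. Which of the two new bonds has moved on in each case? At the transition state of the endo ortho path, C1-C3 is less advanced than C5-C6, and at the transition state of the exo ortho path, C5-C6 is further along than C1-C3. On the meta side, at the transition state of the endo meta path, C1-C6 is further along than C5-C3, and at the transition state of the exo meta path, C5-C3 is less advanced than C1-C6. Seen along the whole path, the transition state is early in all four paths.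

What do the products look like in energy? Each path ends in its own bicyclic product, built from the same atoms. In rising order of the reaction energy in electronic energy between the separate, relaxed molecules of the two sides at ωB97M-V/def2-TZVP//B3LYP-D3(BJ)/def2-SVP in the gas phase: the endo meta path, -31.8 kcal/mol, and the exo meta path, -31.8 kcal/mol, and the exo ortho path, -31.6 kcal/mol, and the endo ortho path, -31.2 kcal/mol, about the same.

The same four transition states can also be read at the level of the geometry optimisation. The endo ortho path has a barrier of 0.9 kcal/mol in electronic energy above the separated molecules at B3LYP-D3(BJ)/def2-SVP in the gas phase on the endo ortho path, and the exo ortho path has a barrier of 1.0 kcal/mol in electronic energy above the separated molecules at B3LYP-D3(BJ)/def2-SVP in the gas phase on the exo ortho path. The endo meta path has a barrier of 4.8 kcal/mol in electronic energy above the separated molecules at B3LYP-D3(BJ)/def2-SVP in the gas phase on the endo meta path, and the exo meta path has a barrier of 3.9 kcal/mol in electronic energy above the separated molecules at B3LYP-D3(BJ)/def2-SVP in the gas phase on the exo meta path.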